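`Cl[C:4]#[N+:1][O-:6].CC/[CH:8]=[CH:9]\C`

I start with the ring. At the saddle point the reacting atoms C4, N1, O6, C8 and C9 form a ring of five atoms. I want to see where that ring comes from.

One partner is `Cl[C:4]#[N+:1][O-:6]`. It is a chain: chlorine on C4, C4 joined to N1 by a triple bond, N1 joined to O6. N1 carries the formal positive charge and O6 the negative one. The other partner is `CC/[CH:8]=[CH:9]\C`, an alkene. C8 bears the ethyl group and C9 bears the methyl group.

Now the product, `CC[C@@H:8]1[O:6][N:1]=[C:4](Cl)[C@@H:9]1C`. I read off what has changed. C4-C9 forms. O6-C8 forms. That makes two new bonds, one at each end of the three-atom chain. C4-N1 drops to a double bond. C9-C8 drops to a single bond. The chlorine stays on C4. The formal charges on N1 and O6 are gone in the drawn product.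

That settles the step as drawn. The energies are still open. How high is the barrier? How does the number differ when other levels are put on the same structures?

I fix my convention before any number: what follows is electronic energy at B3LYP-D3(BJ)/def2-SVP in the gas phase wherever nothing else is named, with each barrier counted from the separated molecules.

On to the barriers, with the geometry's own level at the head of the list: with the saddle point and the minima on both sides kept as optimised at B3LYP-D3(BJ)/def2-SVP, the barrier in electronic energy above the separated molecules in the gas phase comes to 3.7 kcal/mol at B3LYP-D3(BJ)/def2-SVP, 6.1 kcal/mol at B3LYP-D3(BJ)/def2-TZVP and 8.1 kcal/mol at ωB97X-D/def2-SVP.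

The reaction energies get their own look. For the geometry's own level the computation yields a reaction energy of -55.6 kcal/mol in electronic energy between the separate, relaxed molecules of the two sides at B3LYP-D3(BJ)/def2-SVP in the gas phase. With the second basis set I note a reaction energy of -51.4 kcal/mol in electronic energy between the separate, relaxed molecules of the two sides at B3LYP-D3(BJ)/def2-TZVP//B3LYP-D3(BJ)/def2-SVP in the gas phase. The third level in my list has a reaction energy of -62.0 kcal/mol in electronic energy between the separate, relaxed molecules of the two sides at ωB97X-D/def2-SVP//B3LYP-D3(BJ)/def2-SVP in the gas phase.

What remains is each shift of the barrier against the geometry's own level, in the same order. For the change of basis set, going from B3LYP-D3(BJ)/def2-SVP to B3LYP-D3(BJ)/def2-TZVP//B3LYP-D3(BJ)/def2-SVP, in electronic energy in the gas phase, raises the barrier, counted from the separated molecules, by 2.5 kcal/mol. For the third level, going from B3LYP-D3(BJ)/def2-SVP to ωB97X-D/def2-SVP//B3LYP-D3(BJ)/def2-SVP, in electronic energy in the gas phase, raises the barrier, counted from the separated molecules, by 4.4 kcal/mol. Outside that comparison, ωB97M-V/def2-TZVP, which benchmarks usually find more accurate, gives this step a reaction energy of -62.9 kcal/mol on the same geometries.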